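I look at the drawing: `c1ccc(SCC(N[c:6]2c(cc[cH:1][cH:4]2)C(=O)OC)=O)nc1.[CH3:7]>>S(c1ncccc1)CC(N[C:6]1[C@@H:4]([CH:1]=CC=C1C(=O)OC)[CH3:7])=O`. The forecaster reasoned that a strong new carbon-carbon sigma bond should be gained at the cost of the ring's stabilisation. I fix the class of the step now. In kind, the step is an attack of a small carbon radical at a ring carbon of a six-membered aromatic ring. Then I read the bonds off the drawing. One bond forms, C4-C7. In the product C4 carries the methyl group and a hydrogen. The radical centre is drawn on C6. C4-C6 becomes single. C1-C4 becomes single.

Now I go through the forecaster's reasons for the barrier, one at a time. The forecaster reasoned that attack at C4 should spread the unpaired electron over C6, C1 and the ring carbon para to C4. It reasoned that the nitrogen on C6 should stabilise the developing spin through its lone pair. The forecaster assumed that the amide carbonyl should tie up part of that lone pair. The forecaster judged that the ester group should offer little direct delocalisation. It should act mainly as a mild inductive acceptor, and that should make the ring slightly more receptive to the mildly nucleophilic methyl radical. The forecaster assumed that the neighbouring amide should hinder the small methyl radical only slightly. Dispersion attraction to this large, polarisable substrate should lower the energy of the transition state slightly. The forecaster reasoned from addition to an unsubstituted benzene ring and expected the spin stabilisation and the polarisable substituents to trim that barrier slightly. The forecaster expected an early transition state with a long forming bond.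

That settles the reasoning, and I turn to the calculation. The scale is gas-phase electronic energy, from the separated molecules. Both energies and geometries were computed with OrbMol v2, a neural network potential.

First the climb. The addition carries a barrier of 6.3 kcal/mol; the blind guess of 7.0 kcal/mol for the barrier was 0.7 kcal/mol too high. The path began from one starting conformer.

Now the balance of the whole step. I note a -18.6 kcal/mol reaction energy, between the separated, relaxed molecules of the two sides.

Next the ring bonds at C4. The calculation shows C4-C6 measuring 1.40 Å at the start of the path, a C4-C6 distance of 1.42 Å in the transition structure and a C4-C6 distance of 1.51 Å at the product end of the path. On the other side of C4 the structures have C1-C4 measuring 1.38 Å at the reactant end of the path, a C1-C4 distance of 1.41 Å in the transition state and a C1-C4 distance of 1.49 Å in the path's last minimum.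

One bond remains, the new one. The product has C4-C7 at 1.54 Å at the path's end. The computed saddle point shows C4-C7 of length 2.19 Å at the transition state, and the forecast of 2.32 Å for C4-C7 turned out 0.13 Å too long. The potential aims to copy ωB97M-V/def2-TZVPD. The energy of the separated reactants was raised by four tenths of a kcal/mol, to agree with DFT on similar steps.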